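What could the forecaster see, and what was hidden from it? It saw the two drawn structures, `C[C:1](C)=[C:6](O)[C:5](=O)[C:2]#N` and `C[C:1]1(C)[C:5](=O)[C:6]1(O)[C:2]#N`, the list of bonds that change, and the method to be used. It saw no energy, no distance and no bond order.

What do the drawings alone say? In the reactant C1 bears two methyl groups and is double-bonded to C6. C6 bears a hydroxyl group and is bonded to the carbonyl carbon C5, and C5 holds the cyano carbon C2. In the product C1, C5 and C6 make a three-membered ring, and the cyano group stands on C6. Between the two pictures C5-C1 forms, C6-C2 forms and C5-C2 breaks, while C6-C1 drops to a single bond. The four reacting atoms form a ring of four at the saddle point.

How did the forecaster reason from there? The forecaster reasoned that the reactant gains from conjugation of its double bond with the carbonyl and cyano groups. It reasoned that the product gives all of this up and places its carbonyl carbon in a small ring, so the product should lie high above the reactant. The forecaster argued that the transition state would have to pay for breaking the bond between acyl carbon and cyano carbon and for bending the chain into the ring. The forecaster thought that the two methyl groups and the hydroxyl group would help somewhat, but that they could not offset this cost. The barrier was therefore expected to be very high. With so unstable a product, the forecaster concluded that the transition state should look like the product and be late. It pictured the ring-closing contact as much shortened and the bond to the cyano carbon as strongly stretched, with the cyano carbon expected to bridge two centres.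

What has to be known about the geometry? The calculation gives lengths of 1.95 Å for C6-C2 and 1.67 Å for C5-C1 and 1.67 Å for C5-C2 at the transition state. How far has each bond changed there? A convention is needed: by bond order is meant the Wiberg bond order in the IAO basis, by charge the IAO charge, at B3LYP-D3(BJ)/def2-SVP on the data set's geometries. On that scale the saddle point shows a bond order of 0.68 for C5-C1 at the transition state and a bond order of 0.62 for C5-C2. For the third bond it shows a bond order of 0.35 for C6-C2. On the shares of change: C5-C1 has made 70% of its change in bond order, and C5-C2 has made 39% of its change in bond order. For the bond to C6, C6-C2 has made 32% of its change in bond order. Across the set, the three forming and breaking bonds have made 47% of their change in bond order on average.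

What do the energies mean here? The convention is this: unless something else is named, an energy here is an electronic energy at B3LYP-D3/TZVP in the gas phase, and a barrier is counted from the reactant as the data set optimised it on its own. The RGD1 data set reports no path followed from this saddle point at a DFT level; it assigned the saddle point to this reaction with a trained classifier; the energies, at B3LYP-D3/TZVP, are the set's own, and the bond orders and charges are ours, at B3LYP-D3(BJ)/def2-SVP on the set's geometries. How high is the climb? The calculation gives a 93.0 kcal/mol barrier in electronic energy at B3LYP-D3/TZVP in the gas phase (above the reactant as the data set optimised it on its own). Where does the product stand? The calculation gives a 28.5 kcal/mol reaction energy in electronic energy at B3LYP-D3/TZVP in the gas phase (between the molecules of the two sides, each as the data set optimised it on its own). For the way back there is a reverse barrier in electronic energy at B3LYP-D3/TZVP in the gas phase (above the product as the data set optimised it on its own) that comes to 64.5 kcal/mol.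

Now the verdicts, item by item. On the barrier: the blind forecast of 50.0 kcal/mol for the barrier in electronic energy at B3LYP-D3/TZVP in the gas phase (above the reactant as the data set optimised it on its own) lies 43.0 kcal/mol under the calculated value. On the ring-closing bond: the blind forecast of 2.05 Å for C5-C1 at the transition state is 0.38 Å longer than the calculated value. On the breaking bond: the forecast of 1.95 Å for C5-C2 is 0.28 Å longer than the calculated value. On the character of the saddle point: the blind forecast that the transition state would be late does not hold: this is a central transition state.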